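What does the step `C/[N:7]=[CH:6]/C.[H]/N=[CH:5]/[NH2:9]>>[H]/N=[CH:5]/[CH:6](C)[N:7](C)[NH2:9]` do to its bonds, and where does its barrier stand among the steps of its class? On C6 of the imine `C/[N:7]=[CH:6]/C` sit a methyl group and a hydrogen, on N7 a second methyl group, and C6 and N7 are joined by the double bond. On C5 of formamidine `[H]/N=[CH:5]/[NH2:9]` sit a hydrogen, an imino group that bears a hydrogen, and the amino group, whose nitrogen is N9. The steps of one class all share one pattern of changing bonds between the same elements; in this step a carbon-carbon bond forms, a nitrogen-nitrogen bond forms, a carbon-nitrogen bond breaks and a carbon-nitrogen double bond becomes a single bond; the members are steps that start from two molecules, taken from a public data set and computed anew. The sorting looks at the changing bonds and at which of them share an atom, at nothing beyond in the molecules; the members hold up to 10 non-hydrogen atoms.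

The two molecules meet through these four atoms, and all their atoms end up in one product. C6-C5 forms, a new bond from the carbon of formamidine to the imine carbon. N7-N9 forms, a new bond from the imine nitrogen to the amino nitrogen. N9-C5 breaks, which takes the amino group off C5. C6-N7 drops to a single bond. At the saddle point the reacting atoms form a ring of four atoms, running C5, C6, N7, N9. In the product, C5 bears C6 in the position that N9 held; C6 carries C5, N7, its methyl group and its hydrogen; N7 carries C6, N9 and its methyl group; and N9 is the end of the chain as an amino group on N7.

Barriers from the separated molecules, in electronic energy, in the gas phase, on geometries optimised at B3LYP-D3(BJ)/def2-SVP. This step's barrier is 84.9 kcal/mol at B3LYP/def2-SVP and 78.9 kcal/mol at B3LYP-D3(BJ)/def2-SVP: it moves by -6.0 kcal/mol. The 44 steps of its class computed alike show -6.6 kcal/mol in the median for that change, eight of ten between -7.7 kcal/mol and -5.5 kcal/mol: this step lies inside that span. The barrier at B3LYP-D3(BJ)/def2-SVP of a next step computed alike is estimated by its barrier at B3LYP/def2-SVP with the class's median added, give or take 1.1 kcal/mol: of the steps counted, eight of ten or more bear that out. Taken as it is, this step's barrier at B3LYP/def2-SVP misses the one at B3LYP-D3(BJ)/def2-SVP by 6.0 kcal/mol; with the median added it reads 78.3 kcal/mol and misses by 0.6 kcal/mol: within the allowance. This step is itself among the 44 steps counted.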